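How does `F[c:8]1nc[cH:9][n:1][n:6]1.FC(F)(F)c1cccc(C[C:5]#[CH:2])c1>>FC(F)(F)c1cccc(C[c:5]2[cH:9]cn[c:8](F)[cH:2]2)c1.[N:1]#[N:6]` get from its two reactants to its products, and how far does its barrier depend on the way it is computed?

Start with the bonds that have to change: C8-C2 and C9-C5 have to form, and C8-N6 and N1-C9 have to break.

The step drawn here, read from left to right, is a Diels-Alder reaction of a triazine or pyridazine with an alkyne in which dinitrogen leaves in the same kinetic step.

From the saddle point the path followed at this level leads down to the aromatic ring and dinitrogen; at the bicyclic adduct's geometry, far below the saddle point, it crosses a nearly flat shelf, falling only a little, without stopping at a minimum: on this path cycloaddition and loss of dinitrogen are one step.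

Now take the two molecules in turn. The fluorinated partner is a six-membered ring of three nitrogen and three carbon atoms. N1 and N6 are bonded to each other. C8 carries the fluorine atom and is bonded to N6 and to the third ring nitrogen. C9 carries a hydrogen atom and is bonded to N1 and to the remaining ring carbon. C8 and C9 stand para to each other, three bonds apart whichever way round the ring you count.

The other partner is a terminal alkyne, with C2 and C5 joined by its triple bond. C2 carries a hydrogen atom. C5 carries a methylene group, and that group links it to a benzene ring with a trifluoromethyl group meta to the link.

New in the product is a pyridine ring, whose one nitrogen is bonded to C8. In that ring C8 bears fluorine and is bonded to C2, C2 bears hydrogen, C5 bears the methylene group, and C9 bears hydrogen and is bonded to C5. N1 and N6 leave as dinitrogen, with N6-N1 as its triple bond.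

Gas phase, electronic energies, barriers from the separated molecules; the geometries come from B3LYP-D3(BJ)/def2-SVP.

-1.0 kcal/mol: by so much this step's barrier moves from M06-2X/def2-TZVP, 22.7 kcal/mol, to ωB97M-V/def2-TZVP, 21.7 kcal/mol.

Computed alike, 296 steps of its class show a median move of -0.5 kcal/mol; eight of ten are found in the span from -1.0 kcal/mol to -0.1 kcal/mol: this step lies at the lower edge of that span.

The class's median move is small, -0.5 kcal/mol, so it is the allowance that counts; for a next step of this class computed alike, add the class's median to its barrier at M06-2X/def2-TZVP and allow 0.5 kcal/mol either way for the barrier at ωB97M-V/def2-TZVP: for eight of ten or more of the counted steps the allowance was enough.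

The bare distance between this step's two barriers is 1.0 kcal/mol; the sum comes to 22.2 kcal/mol with the median, 0.5 kcal/mol away: within the allowance.

This step belongs to the 296 steps counted.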